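What can be said before anything is computed? Start with the drawing: `C[Si](C)(C)[C:2]1=[CH:3][O:8][C@H:4]1C>>C[Si](C)(C)/[C:2](=[CH:4]/C)[CH:3]=[O:8]`. The reactant holds a four-membered ring. Its atoms run C2, C3, O8, C4 and back to C2, with the ring's double bond between C2 and C3. A trimethylsilyl group sits on C2, C3 carries one hydrogen, and C4 carries a methyl group and one hydrogen. O8 stands between C3 and C4.

What has to change to reach the product? O8-C4 breaks. O8-C3 rises to a double bond, C2-C4 rises to a double bond, and C3-C2 drops to a single bond. The ring is then open, with a carbonyl group at C3 and the silyl group still on C2. The step drawn here, read from left to right, is a four-electron ring opening of a 2H-oxete.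

The drawing settles which bonds change, and it stops there. How high is the saddle point between these two structures? And does "the barrier" name one number, or several? Each of those numbers needs a stated convention. What follows is electronic energy at ωB97M-V/def2-TZVP on geometries from B3LYP-D3(BJ)/def2-SVP in the gas phase wherever nothing else is named, with each barrier counted from the reactant at its lowest located minimum.

On that convention the ring opening has a barrier of 31.0 kcal/mol in electronic energy above the reactant at its lowest located minimum at ωB97M-V/def2-TZVP//B3LYP-D3(BJ)/def2-SVP in the gas phase.

A sceptic asks next about the starting point of that count. One molecule reacts in this step, and the path has a minimum at its reactant end. The same saddle point has a barrier of 31.0 kcal/mol in electronic energy above the minimum at the reactant end of the path at ωB97M-V/def2-TZVP//B3LYP-D3(BJ)/def2-SVP in the gas phase.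

What becomes of the number when the geometries stay and the method changes? In the calculation, on the geometries optimised at B3LYP-D3(BJ)/def2-SVP, the saddle point's and those of the minima on both sides, the barrier in electronic energy above the reactant at its lowest located minimum in the gas phase comes to 27.8 kcal/mol at B3LYP-D3(BJ)/def2-SVP, 27.7 kcal/mol at B3LYP/6-31G(d), 27.0 kcal/mol at B3LYP-D3(BJ)/6-31G(d), 33.7 kcal/mol at M06-2X/def2-TZVP and 31.0 kcal/mol at ωB97M-V/def2-TZVP.

Each of these can be held against the level of the geometries themselves. One comparison concerns another basis set: going from B3LYP-D3(BJ)/def2-SVP to B3LYP/6-31G(d)//B3LYP-D3(BJ)/def2-SVP, in electronic energy in the gas phase, moves the barrier, counted from the reactant at its lowest located minimum, by 0.1 kcal/mol, which counts as about the same (this shift includes the effect of dropping the dispersion correction). A second one runs as follows: going from B3LYP-D3(BJ)/def2-SVP to B3LYP-D3(BJ)/6-31G(d)//B3LYP-D3(BJ)/def2-SVP, in electronic energy in the gas phase, moves the barrier, counted from the reactant at its lowest located minimum, by 0.8 kcal/mol, which counts as about the same. The third concerns a different functional and basis set: going from B3LYP-D3(BJ)/def2-SVP to M06-2X/def2-TZVP//B3LYP-D3(BJ)/def2-SVP, in electronic energy in the gas phase, raises the barrier, counted from the reactant at its lowest located minimum, by 5.9 kcal/mol.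

One question remains: where does the path end once the ring has opened? The step has a -21.1 kcal/mol reaction energy in electronic energy between the minima at the two ends of the path at B3LYP-D3(BJ)/def2-SVP in the gas phase. The path ends with a -16.3 kcal/mol reaction energy in electronic energy between the minima at the two ends of the path at ωB97M-V/def2-TZVP//B3LYP-D3(BJ)/def2-SVP in the gas phase.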